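The bonds that have to be made and broken carry their atom labels in the reaction `CN(C)C(=O)c1ccc(-[n:7]2[n:1][n:2][c:3](C)[n:6]2)cc1>>CN(C)C(=O)c1ccc([N-:7][N+:6]#[C:3]C)cc1.[N:2]#[N:1]`. As drawn, from left to right, this step is a loss of dinitrogen from a 2,5-disubstituted tetrazole to a nitrile imine. Two bonds break, C3-N2 and N7-N1, and both belong to the ring. C3-N6 and N1-N2 are ring bonds in the reactant, and each is drawn as a triple bond in a product. The reactant `C[c:3]1[n:2][n:1][n:7](-c2ccc(C(=O)N(C)C)cc2)[n:6]1` is one neutral molecule. Its tetrazole ring has five atoms, read around as N7, N1, N2, C3 and N6, four nitrogens and one carbon. C3 bears a methyl group. N7 bears a benzene ring, and that benzene ring carries a dimethylamide group at the position para to N7. N1, N2 and N6 carry no substituent. N7 is joined to N6 on both sides of the reaction, and the methyl group, the benzene ring and the dimethylamide group come through as drawn. Cutting C3-N2 and N7-N1 opens the ring in two places and gives two products. N1 and N2 depart as dinitrogen `N#N`. The other product is the open chain `C[C:3]#[N+:6][N-:7]c1ccc(C(=O)N(C)C)cc1`, with C3 bearing its methyl group and triply bonded to N6, a formal positive charge on N6, and a formal negative charge on N7, which bears the benzene ring. Both barriers are electronic energies in the gas phase, counted from the reactant at its lowest located minimum, on geometries from B3LYP-D3(BJ)/def2-SVP. This step's barrier is 38.5 kcal/mol at B3LYP-D3(BJ)/def2-SVP and 35.2 kcal/mol at B3LYP-D3(BJ)/def2-TZVP: it moves by -3.3 kcal/mol. Over 171 steps of the class, computed alike, that change has a median of -3.5 kcal/mol; its middle eight tenths run from -3.8 kcal/mol to -3.1 kcal/mol: this step lies inside that span. The barrier at B3LYP-D3(BJ)/def2-SVP with the class's median added came within 0.4 kcal/mol of the barrier at B3LYP-D3(BJ)/def2-TZVP in eight of ten or more of these steps: allow for as much on a next step of the class. This step's own sum, 35.0 kcal/mol, misses its barrier at B3LYP-D3(BJ)/def2-TZVP by 0.2 kcal/mol: within the allowance; taken as it is, the barrier at B3LYP-D3(BJ)/def2-SVP misses that at B3LYP-D3(BJ)/def2-TZVP by 3.3 kcal/mol; this step is itself among the 171 steps counted.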